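Question: for the cycloaddition `Cl[c:7]1o[cH:6][cH:3][cH:4]1.NC(=O)[CH:5]=[CH2:2]>>NC(=O)[C@@H:5]1[C@H:6]2O[C@:7](Cl)([CH:4]=[CH:3]2)[CH2:2]1`, state which bonds change and how high the barrier stands at each of the levels applied to the optimised structures.

Answer. Two bonds have to be made: C7-C2 forms and C6-C5 forms. No bond of either molecule is broken outright. Within the furan `Cl[c:7]1o[cH:6][cH:3][cH:4]1`, C7-C4 drops to a single bond and C3-C6 drops to a single bond, while C4-C3 rises to a double bond. Within the acrylamide `NC(=O)[CH:5]=[CH2:2]`, C2-C5 drops to a single bond. C7 is the ring carbon that bears the chlorine, and it meets the methylene end C2. C6 is the other carbon next to the ring oxygen, and it meets C5, the carbon that carries the amide group. The result is the oxygen-bridged bicycle `NC(=O)[C@@H:5]1[C@H:6]2O[C@:7](Cl)([CH:4]=[CH:3]2)[CH2:2]1`. At the saddle point the reacting atoms form a ring of six atoms, and the approach is endo with the acrylamide s-cis. The saddle point and the minima on both sides were optimised at B3LYP-D3(BJ)/def2-SVP in the gas phase; every other level is a single point on those structures.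

What remains open is this: how high is the barrier at the geometry's own level, what does each of the other levels give for it, and how large is each shift?

One convention comes before the energies: what follows is electronic energy at B3LYP-D3(BJ)/def2-SVP in the gas phase wherever nothing else is named, with each barrier counted from the separated molecules. Optimisation of the three stationary points yields a barrier in electronic energy above the separated molecules at B3LYP-D3(BJ)/def2-SVP in the gas phase that comes to 13.8 kcal/mol. Next stands a barrier in electronic energy above the separated molecules at B3LYP/6-31G(d)//B3LYP-D3(BJ)/def2-SVP in the gas phase that comes to 21.8 kcal/mol. Then come a barrier in electronic energy above the separated molecules at M06-2X/6-311+G(d,p)//B3LYP-D3(BJ)/def2-SVP in the gas phase that comes to 14.5 kcal/mol and a barrier in electronic energy above the separated molecules at M06-2X/def2-TZVP//B3LYP-D3(BJ)/def2-SVP in the gas phase that comes to 17.4 kcal/mol. The remaining pair consists of a barrier in electronic energy above the separated molecules at ωB97X-D/def2-SVP//B3LYP-D3(BJ)/def2-SVP in the gas phase that comes to 16.3 kcal/mol and a barrier in electronic energy above the separated molecules at ωB97X-D/def2-TZVP//B3LYP-D3(BJ)/def2-SVP in the gas phase that comes to 20.0 kcal/mol.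

The reaction energies are told in the same order. The calculation finds a reaction energy in electronic energy between the separate, relaxed molecules of the two sides at B3LYP-D3(BJ)/def2-SVP in the gas phase that comes to -13.3 kcal/mol. Beside it stands a reaction energy in electronic energy between the separate, relaxed molecules of the two sides at B3LYP/6-31G(d)//B3LYP-D3(BJ)/def2-SVP in the gas phase that comes to -7.3 kcal/mol. The next two entries are a reaction energy in electronic energy between the separate, relaxed molecules of the two sides at M06-2X/6-311+G(d,p)//B3LYP-D3(BJ)/def2-SVP in the gas phase that comes to -17.7 kcal/mol and a reaction energy in electronic energy between the separate, relaxed molecules of the two sides at M06-2X/def2-TZVP//B3LYP-D3(BJ)/def2-SVP in the gas phase that comes to -14.1 kcal/mol. The list closes with a reaction energy in electronic energy between the separate, relaxed molecules of the two sides at ωB97X-D/def2-SVP//B3LYP-D3(BJ)/def2-SVP in the gas phase that comes to -18.9 kcal/mol and a reaction energy in electronic energy between the separate, relaxed molecules of the two sides at ωB97X-D/def2-TZVP//B3LYP-D3(BJ)/def2-SVP in the gas phase that comes to -14.5 kcal/mol.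

Now the shifts of the barrier against the geometry's own level, again in that order. In electronic energy in the gas phase, the change from B3LYP-D3(BJ)/def2-SVP to B3LYP/6-31G(d)//B3LYP-D3(BJ)/def2-SVP raises the barrier, counted from the separated molecules, by 8.0 kcal/mol. In electronic energy in the gas phase, the change from B3LYP-D3(BJ)/def2-SVP to M06-2X/6-311+G(d,p)//B3LYP-D3(BJ)/def2-SVP moves the barrier, counted from the separated molecules, by 0.7 kcal/mol, which counts as about the same. In electronic energy in the gas phase, the change from B3LYP-D3(BJ)/def2-SVP to M06-2X/def2-TZVP//B3LYP-D3(BJ)/def2-SVP raises the barrier, counted from the separated molecules, by 3.6 kcal/mol. In electronic energy in the gas phase, the change from B3LYP-D3(BJ)/def2-SVP to ωB97X-D/def2-SVP//B3LYP-D3(BJ)/def2-SVP raises the barrier, counted from the separated molecules, by 2.6 kcal/mol. In electronic energy in the gas phase, the change from B3LYP-D3(BJ)/def2-SVP to ωB97X-D/def2-TZVP//B3LYP-D3(BJ)/def2-SVP raises the barrier, counted from the separated molecules, by 6.2 kcal/mol.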